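Note to self, read the structures first. The partner that stays put is `CC/[CH:6]=[N+:2](/C)[O-:7]`: ethyl on C6, methyl on N2, and O7 at the other end of the dipole. One alkene is `C[C:4](C(F)(F)F)=[CH2:5]`, with a methyl and a trifluoromethyl group on C4 and a bare methylene end at C5. The other is `CO[C:4](C)=[CH2:5]`, with the same methyl on C4 and a methoxy group in place of the trifluoromethyl. Drawn out for the trifluoromethyl member, the step is `CC/[CH:6]=[N+:2](/C)[O-:7].C[C:4](C(F)(F)F)=[CH2:5]>>CC[C@H:6]1[N:2](C)[O:7][CH2:5][C@:4]1(C)C(F)(F)F`. Two bonds form, C6-C4 and O7-C5, and the product is a five-membered ring of C6, N2, O7, C5 and C4. C6-N2 and C4-C5 each drop to a single bond. The varied group stands directly on C4, an atom that gains a bond. Both transition states are exo, with the reacting atoms in a ring of five. Endo and exo go by the alkene's methyl group here, and not by its trifluoromethyl or ether group.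

The forecaster reasoned that the question would be one of polarisation matched to these two bonds. The forecaster expected a methoxy group to make the alkene electron-rich with C5 as its nucleophilic end. That end would meet the nucleophilic O7, and the forecaster argued that the donor should work against the bond pattern. A trifluoromethyl group should do the opposite and pull electron density off the alkene, lowering its empty orbital and making C5 electrophilic. O7 would then find a matching partner, and the forecaster judged that this gain should outweigh the group's size. The forecaster concluded that the trifluoromethyl member would have the lower barrier, and it guessed a figure for the gap.

Here the level is ωB97M-V/def2-TZVP//B3LYP-D3(BJ)/def2-SVP in the gas phase, energies are told in electronic energy and a barrier is measured from the separated molecules, save where something else is named. The blind forecast that the trifluoromethyl member would have the lower barrier holds: the barrier in electronic energy above the separated molecules at ωB97M-V/def2-TZVP//B3LYP-D3(BJ)/def2-SVP in the gas phase for the trifluoromethyl member, 14.9 kcal/mol, is lower than that for the methoxy member, 24.8 kcal/mol. The barrier in electronic energy above the separated molecules at ωB97M-V/def2-TZVP//B3LYP-D3(BJ)/def2-SVP in the gas phase of the trifluoromethyl member lies 9.9 kcal/mol below that of the methoxy member. On the size of that difference, the blind forecast of 4.0 kcal/mol for the gap by which the trifluoromethyl member would lie below the other, both barriers taken in electronic energy above the separated molecules at ωB97M-V/def2-TZVP//B3LYP-D3(BJ)/def2-SVP in the gas phase, came out 5.9 kcal/mol too small.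

Now to the transition states themselves. By bond order is meant the Wiberg bond order in the IAO basis, at B3LYP-D3(BJ)/def2-SVP. The varied group sits on C4, so the bond to ask about to begin with is C6-C4. For this bond, C6-C4 has made 38% of its change in bond order at the transition state of the trifluoromethyl member, and C6-C4 has made 43% of its change in bond order at the transition state of the methoxy member. Then the methylene end C5 and its partner O7: O7-C5 has made 44% of its change in bond order at the transition state of the trifluoromethyl member, and O7-C5 has made 39% of its change in bond order at the transition state of the methoxy member. Looking at both bonds at once, the two members are about the same in the mean share of their change in bond order that the two forming bonds have made and the synchronicity, all at the transition state. On the position along the path, the transition state is central in both members.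

Where does the step end, once the ring is closed? Here the reaction energy in electronic energy between the separate, relaxed molecules of the two sides at ωB97M-V/def2-TZVP//B3LYP-D3(BJ)/def2-SVP in the gas phase for the methoxy member, -23.0 kcal/mol, is higher than that for the trifluoromethyl member, -30.9 kcal/mol. Last comes the geometry's own level, where the barrier in electronic energy above the separated molecules at B3LYP-D3(BJ)/def2-SVP in the gas phase for the trifluoromethyl member, 8.8 kcal/mol, is lower than that for the methoxy member, 19.1 kcal/mol.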